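Bonds to make and break in `Cl[C:4]#[N+:7][O-:2].CC[C:9]#[C:5]C(=O)OC>>CC[c:9]1[c:4](Cl)[n:7][o:2][c:5]1C(=O)OC`: C4-C9 and O2-C5 have to be made, and the triple bonds C4-N7 and C9-C5 have to end as double bonds in the drawn product. As drawn, from left to right, this step is a 1,3-dipolar cycloaddition of a nitrile oxide to an alkyne.

Left partner first. The nitrile oxide is a short chain: chlorine on C4, C4 triple-bonded to N7, N7 singly bonded to O2. Formal charges: plus on N7, minus on O2. Chlorine is the one substituent on this partner, and C4 carries no hydrogen.

The other partner is an internal alkyne, with C9 and C5 as the two alkyne carbons. C9 bears an ethyl group. C5 bears a methyl ester group, attached through its carbonyl carbon. Neither alkyne carbon has a hydrogen. The ethyl and ester groups hold no labelled atom and appear unchanged on the right-hand side, so in the drawing they are spectators.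

The pairing, as drawn: the carbon end of the nitrile oxide, C4, bonds to the ethyl-bearing C9, and the oxygen end, O2, bonds to the ester-bearing C5.

New in the product: a five-membered ring of C4, N7, O2, C5 and C9, closed by those two new bonds, with chlorine on C4, ethyl on C9 and the ester on C5. The product is neutral at every atom as drawn, and every atom of both partners is in it.

Both barriers count from the separated molecules, at B3LYP-D3(BJ)/def2-SVP in the gas phase, with geometries and harmonic frequencies of that level; in this class two molecules meet at the saddle point. The energy that vibrations keep at absolute zero, the zero-point energy, differs between starting point and saddle point: that difference is added. This reaction's barrier: 6.1 kcal/mol in electronic energy, 6.7 kcal/mol with zero-point energy; the correction is +0.6 kcal/mol. In the 118 reactions counted for this class the median correction is +0.6 kcal/mol, four in five from +0.3 kcal/mol to +1.0 kcal/mol. Among these reactions a correction of +0.6 kcal/mol brought the electronic barrier to the one with zero-point energy, within a margin of 0.4 kcal/mol, in at least four cases in five. Here: 6.1 kcal/mol plus 0.6 kcal/mol makes 6.7 kcal/mol, against 6.7 kcal/mol computed: 0.0 kcal/mol apart, inside the margin.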